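In `O=[c:4]1[o:5][n:8][c:3](-[c:7]2cccnc2)[o:2]1`, the reacting atoms form a five-membered ring of C4, O5, N8, C3 and O2. C4 carries an exocyclic carbonyl oxygen and stands between the two ring oxygens, O2 and O5. C3 stands between O2 and N8 and bears the pyridyl group through C7. The pyridine nitrogen is separated from C7 by one ring carbon. N8 is joined to O5 and C3 and carries no substituent of its own. The products as drawn are `O=[C:4]=[O:5]`, carbon dioxide, and `[O:2]=[C:3]=[N:8][c:7]1cccnc1`, an isocyanate that carries the pyridyl group on N8. Carbon dioxide takes up C4, O5 and the exocyclic oxygen. C3 and O2 stay with N8 in the isocyanate group. C7-N8 forms, and C7-C3, N8-O5 and C4-O2 break. C3-O2 and O5-C4 end as double bonds in the products.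

From these structures the forecaster reasoned that the move of the pyridyl group should need a bridged arrangement, with C7 partly bonded to both C3 and N8. It expected considerable distortion there, and it judged that the barrier would lie above that of a simple retro-cycloaddition and below that of a homolysis. The sequence was expected to begin with ring opening. The forecaster reasoned that C4-O2 should go more cheaply than C7-C3, since the carbonyl group would gain stability on becoming carbon dioxide. Stretching N8-O5 along with that cleavage should also cost less than pulling the pyridyl group off C3. Once the ring had opened, N8 would be electron-poor, and the pyridyl group would then slide from C3 to N8. The forecaster concluded that C4-O2 would change earlier than C7-C3. It expected the transition state near the middle of the ring-opening motion. The path would run in two stages through the single transition state, with ring opening and loss of carbon dioxide first and the migration of the pyridyl group completing the isocyanate afterwards.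

Following the path from the reactant end needs two conventions. For all that comes next, barriers are counted from the minimum at the reactant end of the path; unless something else is named they are given in electronic energy, in the gas phase, at B3LYP-D3(BJ)/def2-SVP. In the same way, the bond orders are of Wiberg's kind, in the IAO basis and the charges are IAO charges.

The quantities to watch at each point are the energy and the state of C7-N8, C7-C3, N8-O5 and C4-O2. Near the reactant end of the stretch the molecule can be inspected a first time. In the calculation, 3% into the stretch of the path in which the bonds change, the electronic energy at B3LYP-D3(BJ)/def2-SVP in the gas phase stands at 12.2 kcal/mol above the minimum at the reactant end of the path; C7-N8 is 2.40 Å long (bond order 0.01), C7-C3 is 1.50 Å long (0.99), N8-O5 is 1.46 Å long (0.95), C4-O2 is 1.54 Å long (0.81).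

The next place to look is the highest point of the energy profile. Where does it lie? The transition state lies at 37% of the stretch of the path in which the bonds change. 37% into the stretch of the path in which the bonds change, the electronic energy at B3LYP-D3(BJ)/def2-SVP in the gas phase stands at 42.2 kcal/mol above the minimum at the reactant end of the path; C7-N8 is 2.16 Å long (bond order 0.16), C7-C3 is 1.53 Å long (0.85), N8-O5 is 1.92 Å long (0.36), C4-O2 is 2.16 Å long (0.18). For the height of this saddle point, the calculation gives a barrier in electronic energy above the minimum at the reactant end of the path at B3LYP-D3(BJ)/def2-SVP in the gas phase that comes to 42.2 kcal/mol. Beside it stands a barrier in electronic energy above the minimum at the reactant end of the path at ωB97M-V/def2-TZVP//B3LYP-D3(BJ)/def2-SVP in the gas phase that comes to 44.9 kcal/mol. The blind forecast of 37.0 kcal/mol for the barrier in electronic energy above the minimum at the reactant end of the path at B3LYP-D3(BJ)/def2-SVP in the gas phase came out 5.2 kcal/mol too low. On position along the path, the blind forecast that the transition state would be central holds: judged by how far the bond changes have come, the transition state is central.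

Do the bonds change together or one after the other? The two ring bonds that go come up for inspection now. C4-O2 reaches half of its change at 18% of the stretch of the path in which the bonds change, and N8-O5 reaches half of its change at 31% of that stretch. The two bonds at C7 come next in the account. C7-N8 reaches half of its change at 62% of that stretch, and C7-C3 reaches half of its change at 62% of that stretch. Along the path N8-O5 changes before C7-N8, and along the path C7-C3 lags behind N8-O5. Along the path C7-N8 lags behind C4-O2. N8-O5 is further along than C7-N8 at the transition state, and C4-O2 is further along than C7-N8 at the transition state. As for the sequence, the blind forecast that C4-O2 would change before C7-C3 along the path holds: along the path C4-O2 changes before C7-C3. The forecast that the path would run in two stages does not hold: the path runs in one stage.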